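Take nothing on trust, and start at the reactant end of the path, with the structures alone. The reaction as drawn is `CCC[NH2+:1][BH3-:7].c1coc([CH:6]=[O:4])n1>>CCC[NH:1][BH2:7].c1coc([CH2:6][OH:4])n1`.

As drawn, from left to right, this step is a transfer of two hydrogens from an amine borane to a carbonyl group.

Check that claim atom by atom. The first molecule on the left, `CCC[NH2+:1][BH3-:7]`, has nitrogen N1 bonded to boron B7. N1 carries a propyl chain, H1 and one further hydrogen, and B7 carries H7 and two further hydrogens. As drawn, N1 bears a formal positive charge and B7 a formal negative one. The second molecule, `c1coc([CH:6]=[O:4])n1`, has C6 doubly bonded to O4 and singly bonded to a ring carbon. That ring has five atoms: three carbons, one oxygen and one nitrogen.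

Now the right side. There `CCC[NH:1][BH2:7]` holds neither H1 nor H7, and `c1coc([CH2:6][OH:4])n1` holds both, the former H7 on C6 and the former H1 on O4. So two bonds form, H1-O4 and H7-C6, and two break, H1-N1 and B7-H7. C6-O4 drops to a single bond. As drawn, neither N1 nor B7 carries a formal charge on the right.

That much can be read off the drawing, and the drawing carries no energies. Every claim from here on has to come from the calculation. What follows is electronic energy at B3LYP-D3(BJ)/def2-SVP in the gas phase, with each barrier counted from the complex of the two partners, wherever nothing else is named. Charges are IAO charges and bond orders are Wiberg bond orders in the IAO basis.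

Where does the transition state lie? The transition state lies at 48% of the stretch of the path in which the bonds change.

Does that per cent also say how far the bonds have come? Judged by how far the bond changes have come at the transition state, 41% on average (under 40% early, over 60% late), the transition state is central; the per cent of the stretch says where it lies on the way, which is another measure.

Now the atoms themselves. At that point, how far does H7 stand from B7 and from C6, and H1 from N1 and from O4? 48% of the way along the stretch of the path in which the bonds change, the electronic energy at B3LYP-D3(BJ)/def2-SVP in the gas phase lies 10.8 kcal/mol above the complex of the two partners; H1-O4 measures 1.37 Å (bond order 0.29), H7-C6 measures 1.36 Å (0.45), H1-N1 measures 1.15 Å (0.60), B7-H7 measures 1.40 Å (0.46).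

How high is the barrier, and does a second level of theory give the same figure? The climb comes out as a barrier that comes to 10.8 kcal/mol in electronic energy above the complex of the two partners at B3LYP-D3(BJ)/def2-SVP in the gas phase. Beside it stands a barrier that comes to 14.2 kcal/mol in electronic energy above the complex of the two partners at ωB97M-V/def2-TZVP//B3LYP-D3(BJ)/def2-SVP in the gas phase.

Then what is left of H1-N1 and B7-H7, and how firmly are H1-O4 and H7-C6 in place? 77% of the way along the stretch of the path in which the bonds change, the electronic energy at B3LYP-D3(BJ)/def2-SVP in the gas phase lies 6.0 kcal/mol below the complex of the two partners; H1-O4 measures 0.98 Å (bond order 0.75), H7-C6 measures 1.12 Å (0.83), H1-N1 measures 1.68 Å (0.12), B7-H7 measures 1.81 Å (0.09).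

The point at 77% of that stretch is not the path's end: its energy stands 10.0 kcal/mol above the minimum at the product end of the path. The calculation finds a reaction energy that comes to -16.0 kcal/mol in electronic energy between the minima at the two ends of the path at B3LYP-D3(BJ)/def2-SVP in the gas phase.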